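Two bridged lactones are set side by side here, the trifluoromethyl member `C[C:1]1=[C:6](C(F)(F)F)[C@H:11]2[C:7](C(F)(F)F)=[CH:2][C@@H:3]1[C:5](=O)[O:4]2` and the methoxy member `CO[C:7]1=[CH:2][C@@H:3]2[C:5](=O)[O:4][C@H:11]1[C:6](C(F)(F)F)=[C:1]2C`. In each, C5 and O4 form a bridge between C3 and C11 of a carbon ring. In both drawings C1 bears a methyl group and C6 a trifluoromethyl group, and C1 is double-bonded to C6, as C2 is to C7. The two bonds that break are C3-C5 and C11-O4. Carbon dioxide leaves, and the carbon ring becomes the benzene ring of a product such as `Cc1ccc(C(F)(F)F)cc1C(F)(F)F`.

The one change is the group on C7. C7 is joined to C2 and to C11, so the varied group stands next to C11, an atom that loses a bond, and on neither of the bonds that break.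

The forecaster reasoned that C11-O4 would break ahead of C3-C5 and leave positive character on C11. It reasoned that a methoxy group on C7 should feed electron density into the ring and stabilize that charge, but was probably mistaken about the stabilization, since a methoxy group there donates by resonance to C2 and not to C11. The forecaster argued that a trifluoromethyl group on C7 would withdraw density beside the breaking bond and disfavor the charge separation. The forecaster thought the methoxy group would act from beside the cationic centre and not on it, which would temper the gap. The forecaster concluded that the methoxy member would have the lower barrier.

Unless something else is named, an energy here is an electronic energy at ωB97M-V/def2-TZVP on geometries from B3LYP-D3(BJ)/def2-SVP in the gas phase, and a barrier is counted from the reactant at its lowest located minimum. The blind forecast that the methoxy member would have the lower barrier does not hold: the barrier in electronic energy above the reactant at its lowest located minimum at ωB97M-V/def2-TZVP//B3LYP-D3(BJ)/def2-SVP in the gas phase for the methoxy member, 25.2 kcal/mol, is higher than that for the trifluoromethyl member, 20.1 kcal/mol. On the size of the gap, the blind forecast of 2.0 kcal/mol for the gap by which the methoxy member would lie below the other, both barriers taken in electronic energy above the reactant at its lowest located minimum at ωB97M-V/def2-TZVP//B3LYP-D3(BJ)/def2-SVP in the gas phase, came out 7.1 kcal/mol too large. Between the two members, the barrier in electronic energy above the reactant at its lowest located minimum at ωB97M-V/def2-TZVP//B3LYP-D3(BJ)/def2-SVP in the gas phase of the methoxy member lies 5.1 kcal/mol above that of the trifluoromethyl member.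

Now the two transition states. The bond orders are of Wiberg's kind, in the IAO basis and the charges are IAO charges, at B3LYP-D3(BJ)/def2-SVP. Starting from the bond beside C7, the two members are about the same in the C11-O4 distance, the charge on C3, the charge on O4 and the charge on C5, all at the transition state. The other breaking bond is C3-C5, and C3-C5 at the transition state of the trifluoromethyl member, 1.78 Å, is longer than that bond at the transition state of the methoxy member, 1.74 Å. Within each member the two bonds can be set against each other: at the transition state of the trifluoromethyl member, C3-C5 is less advanced than C11-O4, and at the transition state of the methoxy member, C11-O4 is further along than C3-C5. As for the place on the path, the transition state of the trifluoromethyl member is central, and the transition state of the methoxy member is early.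

A second set of barriers comes from the same structures: the barrier in electronic energy above the reactant at its lowest located minimum at B3LYP-D3(BJ)/def2-SVP in the gas phase for the methoxy member, 20.5 kcal/mol, is higher than that for the trifluoromethyl member, 15.9 kcal/mol. Both paths end in carbon dioxide and a benzene ring, and the reaction energy in electronic energy between the separate, relaxed molecules of the two sides at ωB97M-V/def2-TZVP//B3LYP-D3(BJ)/def2-SVP in the gas phase for the trifluoromethyl member, -43.1 kcal/mol, is lower than that for the methoxy member, -40.4 kcal/mol.

That leaves C11, the atom joined to C7 that gives up its bond to O4. On this atom, the charge on C11 at the transition state of the trifluoromethyl member, 0.06 e, is more positive than that at the transition state of the methoxy member, 0.02 e. Does the charge on C11 go along with the barrier in this pair? In this pair the lower barrier in electronic energy above the reactant at its lowest located minimum at ωB97M-V/def2-TZVP//B3LYP-D3(BJ)/def2-SVP in the gas phase goes with the more positive charge on C11 at the transition state.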